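The bonds first, in this step: `[RhH:4]<-1(<-[CH2:2]=[CH:6]1[C@]1([C@@H]([OH:1])[C@@H](O[C@@H]1C[OH:8])n1c2c(c(N)nc[n:3]2)nc1)[OH:5])(<-[C-]#[O+])(<-[C-]#[O+])<-[P](C)(C)C>>[Rh:4](<-[P](C)(C)C)([C@@H:6]([C@]1([OH:5])[C@H](O[C@H]([C@@H]1[OH:1])n1c2[n:3]cnc(c2nc1)N)C[OH:8])[CH3:2])(<-[C-]#[O+])<-[C-]#[O+]`. As drawn, C2-H4 forms, and Rh4-H4 and Rh4-C2 break. In kind, the step is an insertion of an alkene into a rhodium-hydrogen bond that gives the branched alkyl. Reading the start, Rh4 carries the hydrogen H4 and holds the terminal alkene C2-C6 side-on. The ligands of Rh4 at the start include trimethylphosphine and two carbon monoxide ligands. OrbMol v2 (a neural network potential) produced coordinates and energies.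

You will recognise the rest of the drawing as a nucleoside. C6 hangs from a carbon of the sugar ring, and that carbon also bears the hydroxyl with H5. Around the same ring sit a second hydroxyl with H1, a hydroxymethyl arm ending in O8, and an aminopurine base joined through a ring nitrogen. N3 is a nitrogen in the six-membered ring of that base. At the end Rh4 holds C6 directly, and C2 has become a methyl group on C6, with the former H4 among its hydrogens. The sugar, the base, the phosphine and the carbon monoxide ligands keep all their bonds, and the changes belong to Rh4, H4, C2 and C6.

The drawing leaves several things open. How does the alkene lie against the metal and its hydrogen at the start? How far has H4 travelled at the transition state? Does Rh4 keep hold of both alkene carbons there, and has the alkene bond begun to open? What shape do Rh4, C6, C2 and H4 take? Do the hydroxyls find partners on the nucleoside along the way? And what does the step cost?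

Take these in order. At the start the alkene lies across the line from Rh4 to H4, so its turn is part of the climb. Rh4-H4 is 1.56 Å before the step and 1.62 Å in the transition state, and C2-H4 is 1.61 Å at the saddle point and 1.09 Å after the step. Rh4-C2 reads 2.28 Å at the transition state, and Rh4-C6 is 2.17 Å at the transition state. C6-C2 measures 1.42 Å at the saddle point, against 1.39 Å before the step and 1.53 Å after the step. The angle C6-Rh4-H4 is 79° at the saddle, and at the transition state the angle Rh4-H4-C2 comes to 90°.

Now the contacts on the nucleoside. Before the step H5···O8 is 4.2 Å, at the transition state 2.2 Å, after the step 4.1 Å. H1···N3 is 3.4 Å before the step, 2.0 Å at the saddle point and 2.2 Å after the step.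

On to the energies. OrbMol v2 imitates ωB97M-V/def2-TZVPD; a small network taught at this level on similar steps corrected the electronic energies. Zero-point energy is left out of the electronic energies, and a hydrogen moves in this step. Energies are gas-phase electronic energy, measured from the starting minimum. The climb takes a barrier that comes to 16.3 kcal/mol. A single initial conformer underlies the barrier. The step ends 7.1 kcal/mol below its start, and the product faces a return barrier of 23.4 kcal/mol. Forms with the ligands rearranged were not computed. Only this step of the cycle was calculated.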